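Question: for the step `O[C@H]1CO[CH:1]=[N:9][CH2:4]1>>O[C@H]1C[O+]=[CH:1][NH:9][CH-:4]1`, how high is the barrier, how long are the two changing bonds at the transition state, and where along the path does the transition state lie?

The forecaster thought at once of a hydrogen shift between two neighbouring ring atoms. The drawn structures show this much. In the reactant `O[C@@H]1[CH2:4][N:9]=[CH:1]OC1` the carbon C4 sits in a six-membered ring between the nitrogen N9 and the carbon that bears the hydroxyl group. H4 leaves C4 and arrives on N9, so C4-H4 breaks and N9-H4 forms, while C1-N9 drops to a single bond and the bond from C1 to the ring oxygen rises to a double bond. In the product `O[C@@H]1[CH-:4][NH:9][CH:1]=[O+]C1` C4 is drawn with a negative formal charge and the ring oxygen with a positive one. The three reacting atoms C4, H4 and N9 make up a ring of three atoms at the transition state.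

From the structures alone the forecaster reasoned toward the barrier as follows. It reasoned that the hydrogen would have to pass through a tight arrangement of three centres in which it would be bound well to neither atom. The forecaster argued that the bond from carbon to hydrogen should be strong and that the overlap at the apex should be poor. The forecaster held that no base and no surrounding medium could relay the proton. The forecaster concluded that the barrier should lie where it pictured unassisted shifts of this kind between carbon and nitrogen.

On the position, the forecaster judged that the product should cost much energy to reach, since it expected separated charges in an unsolvated molecule and a carbanion with only weak support from the adjacent nitrogen. The forecaster inferred that the transition state should therefore look like the product. It expected the breaking bond to be stretched already and the forming bond to be largely made.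

Now the calculation. The geometry of the saddle point comes out as 1.14 Å for N9-H4 and 1.46 Å for C4-H4 at the transition state. For reference, the calculation gives C4-H4 measuring 1.11 Å at the reactant end of the path, and it gives N9-H4 measuring 1.02 Å at the product end of the path. A note on the electronic measures: charges are IAO charges and bond orders are Wiberg bond orders in the IAO basis, at B3LYP-D3(BJ)/def2-SVP. By these measures, N9-H4 has made 62% of its change in bond order at the transition state, and C4-H4 has made 66% of its change in bond order. As an overall figure, on average the two forming and breaking bonds stand at 64% of their change in bond order. The third bond on the list of changes appears in the calculation as C1-N9 with a bond order of 1.55. The charges describe the moving hydrogen: the calculation gives a charge of 0.13 e on H4 at the reactant end of the path and then a charge of 0.31 e on H4 at the transition state. For the carbon that H4 leaves, it gives a charge of -0.15 e on C4 at the reactant end of the path and then a charge of -0.31 e on C4 at the transition state. As for the course of the path, the path has a single stage.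

The energies need a convention: unless something else is named, an energy here is an electronic energy at ωB97M-V/def2-TZVP on geometries from B3LYP-D3(BJ)/def2-SVP in the gas phase, and a barrier is counted from the minimum at the reactant end of the path. The calculation gives a barrier of 75.6 kcal/mol in electronic energy above the minimum at the reactant end of the path at ωB97M-V/def2-TZVP//B3LYP-D3(BJ)/def2-SVP in the gas phase. For the two ends of the path it gives a reaction energy of 41.9 kcal/mol in electronic energy between the minima at the two ends of the path at ωB97M-V/def2-TZVP//B3LYP-D3(BJ)/def2-SVP in the gas phase.

The verdicts follow, guess by guess. On the bond to nitrogen: the blind forecast of 1.27 Å for N9-H4 at the transition state came out 0.13 Å too long, which counts as a hit. On the bond to carbon: the forecast of 1.38 Å for C4-H4 came out 0.08 Å too short, which counts as a hit. On the position of the saddle point: the blind forecast that the transition state would be late holds: the saddle point is late. On the height of the climb: the blind forecast of 62.0 kcal/mol for the barrier in electronic energy above the minimum at the reactant end of the path at ωB97M-V/def2-TZVP//B3LYP-D3(BJ)/def2-SVP in the gas phase came out 13.6 kcal/mol too low.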